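The bonds to be made in `[CH:6]#[N+:8][NH-:7].CN(C)[CH:2]=[CH2:5]>>CN(C)[C@@H:2]1[NH:7][N:8]=[CH:6][CH2:5]1` are C6-C5 and N7-C2.

As drawn, from left to right, this step is a 1,3-dipolar cycloaddition of a nitrile imine to an alkene.

What has to be broken? No pair of atoms bonded on the left comes apart on the right. C5-C2 drops to a single bond, and C6-N8, triple on the left, is double on the right.

What are the two molecules on the left? `[CH:6]#[N+:8][NH-:7]` is a chain of three heavy atoms, C6, N8 and N7, with a positive formal charge on N8 and a negative one on N7; C6 and N7 each carry a hydrogen. The alkene `[CH2:5]=[CH:2]N(C)C` has the dimethylamino group on C2, and C5 is its methylene end.

What stands on the right? One neutral molecule, `CN(C)[C@H:2]1[CH2:5][CH:6]=[N:8][NH:7]1`, with a ring of five atoms: C2, N7, N8, C6 and C5. The dimethylamino group sits on C2, now a stereocentre, drawn as a single enantiomer.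

Energies, geometries and harmonic frequencies alike come from B3LYP-D3(BJ)/def2-SVP, gas phase; for both reaction energies the reactant side's energy is taken off the product side's: a difference between the separate, relaxed molecules of the two sides; throughout this class two molecules become one.

The correction of this step is +6.1 kcal/mol: its reaction energy is -59.6 kcal/mol in electronic energy and -53.5 kcal/mol with zero-point energy.

Every vibration keeps some energy even at absolute zero, its zero-point energy; two molecules end as one, so free motion has turned into further vibrations, and the product side holds more zero-point energy.

Taking every class together, over 22,029 computed steps in which two molecules become one, none larger than 28 non-hydrogen atoms, the median of the corrections is +4.5 kcal/mol and four in five fall between +3.4 kcal/mol and +5.6 kcal/mol; for a similar step of a class not counted here: add 4.5 kcal/mol to its electronic reaction energy; margin 1.1 kcal/mol. That count is mostly of cycloadditions, though, and a whole class of any kind can lie outside its margin.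

Counting this class alone, 324 steps give a median correction of +5.7 kcal/mol, four in five between +4.5 kcal/mol and +6.3 kcal/mol; the step told here stands inside that range.

With the class known, add 5.7 kcal/mol to a further step's electronic reaction energy to get the one with zero-point energy, with a margin of 1.2 kcal/mol, as far as that range reaches from the median; it is the correction's spread that the margin measures: how accurate the reaction energy is at this level is another matter.

Worked on this step, the rule by the count of molecules gives -55.1 kcal/mol; computed: -53.5 kcal/mol; 1.6 kcal/mol apart, outside the count's margin of 1.1 kcal/mol.

With the class known, -59.6 kcal/mol plus 5.7 kcal/mol comes to -53.9 kcal/mol, which leaves 0.4 kcal/mol to the computed -53.5 kcal/mol, inside the class's margin of 1.2 kcal/mol; of the two the class's rule lands nearer.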